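The bonds to make and break are labelled in the reaction as drawn, `C[Se@:2](=[O:5])[CH2:4][CH2:7]c1cccc(F)c1>>C[Se:2][OH:5].Fc1cccc([CH:7]=[CH2:4])c1`: H7-O5 forms, while H7-C7 and C4-Se2 break. The step drawn here, read from left to right, is a selenoxide syn elimination. What is the molecule on the left? Its selenium, Se2, carries a methyl group, a double bond to O5 and a single bond to C4, and you will see it drawn with a defined configuration. C4 is a methylene carbon joined to C7, a further methylene carbon. C7 holds H7 and a benzene ring with fluorine meta to the point of attachment. Where does H7 go? It passes from C7 to O5. What do you get on the right? Two molecules. One is `C[Se:2][OH:5]`, where O5 stands between Se2 and H7, joined to each by a single bond. The other is the alkene `[CH2:4]=[CH:7]c1cccc(F)c1`. C7-C4 rises to a double bond. C4 is now a terminal methylene carbon, and C7 carries the ring and one hydrogen. Nothing was optimised in a solvent model: the gas-phase geometries are kept, and the energy in such a model is computed on them as they are; the zero of every barrier is the reactant at its lowest located minimum; the level is B3LYP-D3(BJ)/def2-SVP throughout, and the kind of energy is electronic. The barrier of this step is 18.3 kcal/mol in the gas phase, 19.0 kcal/mol in a conductor-like polarizable continuum model of toluene; that makes a shift of +0.7 kcal/mol. Looking at all 134 counted steps of this class, a median shift of +1.1 kcal/mol is found, and a span of +0.4 kcal/mol to +1.5 kcal/mol for eight of ten; this step is one of the counted; it lies within that span. As for a further step of this class, the barrier in the conductor-like model of toluene is estimated as the one in the gas phase plus 1.1 kcal/mol; the margin that goes with the estimate is 0.7 kcal/mol (so far does the span reach from its median); the margin takes up the spread of the shift: how near a continuum model comes to a real solvent is another matter; the margin of this class is larger than half of its median shift (0.7 kcal/mol against 1.1 kcal/mol): in eight of ten counted steps the barrier shifts the same way, by +0.4 kcal/mol at one end and +1.5 kcal/mol at the other. On the present step 18.3 kcal/mol plus 1.1 kcal/mol comes out at 19.4 kcal/mol, while the conductor-like model of toluene gives 19.0 kcal/mol, so that 0.4 kcal/mol lies between the two, inside the margin; without the 1.1 kcal/mol of the rule the gap is 0.7 kcal/mol.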